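`C=C(C)[C:6]1=[CH:8][CH:4]=[CH:2]C[CH2:3]1`

An isopropenyl group, with one methyl and one terminal methylene on its inner carbon, sits on C6 in the reaction `C=C(C)[C:6]1=[CH:8][CH:4]=[CH:2]C[CH2:3]1>>C=C(C)[C:6]1=[CH:3]C[CH2:2][CH:4]=[CH:8]1`. The reactant, `C=C(C)[C:6]1=[CH:8][CH:4]=[CH:2]C[CH2:3]1`, has a ring of six carbons. C6 is bonded to C3, a ring methylene that carries H3 and one further hydrogen. C3 has an unlabelled ring methylene as its other ring neighbour, and that same methylene is bonded to C2, which bears one hydrogen. C8 and C4 also bear one hydrogen each.

The step drawn here, read from left to right, is a [1,5]-sigmatropic hydrogen shift.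

Which atoms connect the two ends of the shift? From C3 a chain of five carbons runs over C6, C8 and C4 to C2. Within it, C3-C6 and C8-C4 are drawn single, and C6-C8 and C4-C2 are drawn double. Around the other side of the ring, the unlabelled methylene alone separates C3 from C2.

Which bonds change? H3-C3 breaks and H3-C2 forms. C3-C6 rises to a double bond, and so does C8-C4. C6-C8 drops to a single bond, and so does C4-C2. The double bond of the isopropenyl group is absent from this list.

What is new in the product, `C=C(C)[C:6]1=[CH:3]C[CH2:2][CH:4]=[CH:8]1`? C2 is now a ring methylene holding the former H3, bonded to the unlabelled methylene, and C3 bears one hydrogen. In the reactant the three double bonds form one unbranched conjugated chain. In the product that chain branches at C6, which links the isopropenyl group with both ring double bonds.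

Electronic energies in the gas phase, barriers from the reactant at its lowest located minimum; both levels on geometries from B3LYP-D3(BJ)/def2-SVP.

From B3LYP-D3(BJ)/def2-SVP to ωB97M-V/def2-TZVP this step's barrier goes from 45.6 kcal/mol to 46.1 kcal/mol: by +0.5 kcal/mol. That move has a median of +3.3 kcal/mol in its class (502 steps computed alike) and runs from +0.8 kcal/mol to +4.5 kcal/mol in eight of ten: this step lies under the lower end of that span. For a next step of this class computed alike: add the class's median to the barrier at B3LYP-D3(BJ)/def2-SVP and allow for 2.5 kcal/mol: so near the sum came to the barrier at ωB97M-V/def2-TZVP in eight of ten or more of these steps. For this step the sum is 48.9 kcal/mol and the barrier at ωB97M-V/def2-TZVP 46.1 kcal/mol: 2.8 kcal/mol apart, outside the allowance.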